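`COC(OC)c1ccc[c:7]([N+:1]#[C-:2])c1`

Two bonds are at stake on this board: C7-N1 has to break and C7-C2 has to form, and we write the change out as `COC(OC)c1ccc[c:7]([N+:1]#[C-:2])c1>>COC(OC)c1ccc[c:7]([C:2]#[N:1])c1`. The step drawn here, read from left to right, is a rearrangement of an isocyanide to a nitrile.

Let us read the left side slowly. A benzene ring carries N1 on its carbon C7, N1 bears a positive formal charge, and a triple bond joins it to C2, which bears a negative formal charge and has no other neighbour. Now the right side. The same ring carbon C7 carries C2, a triple bond joins C2 to N1, N1 is the atom at the free end, and neither atom bears a formal charge. The dimethoxymethyl group stands meta to C7 on both sides, with its two methoxy groups, and none of its bonds is on our list. N1 and C2 stay joined to each other in both drawings; what differs is which of the two is held by C7.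

So we have three things to ask. How high does the energy go on the way from the left drawing to the right one? Where on the path does the transition state lie? And do C7-C2 and C7-N1 change together, or one after the other? We take these up as the path brings us to them, walking from the reactant end onward.

We agree on our terms before any number goes up. The level is B3LYP-D3(BJ)/def2-SVP in the gas phase and the energies are given in electronic energy, unless something else is named; a barrier is counted from the minimum at the reactant end of the path. Bond orders are Wiberg bond orders in the IAO basis.

Now we put a finger on C7 and watch its two partners, reading one distance and one bond order for C2 and the same pair for N1. 23% into the stretch of the path in which the bonds change, the electronic energy at B3LYP-D3(BJ)/def2-SVP in the gas phase stands at 30.4 kcal/mol above the minimum at the reactant end of the path; C7-C2 is 2.05 Å long (bond order 0.17), C7-N1 is 1.48 Å long (0.87).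

Next we turn to the question about the two bonds at C7. How does the whole change go, in one piece or in parts? Along the path the bonds change in one stage. And where along the stretch does each bond pass its own midpoint? C7-C2 reaches half of its change at 54% of the stretch of the path in which the bonds change, and C7-N1 reaches half of its change at 57% of that stretch.

What about the saddle of the path, the second of our questions? The transition state comes at 63% of that stretch, and judged by how far the bond changes have come, the transition state is late.

Back to C7 now, for the same readings on C2 and on N1 at our next stop. 63% into the stretch of the path in which the bonds change, the electronic energy at B3LYP-D3(BJ)/def2-SVP in the gas phase stands at 42.1 kcal/mol above the minimum at the reactant end of the path; C7-C2 is 1.64 Å long (bond order 0.69), C7-N1 is 1.79 Å long (0.44).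

At 63% of that stretch the path is not yet at its end: the energy there lies 61.4 kcal/mol above the minimum at the product end of the path. The step as drawn carries a reaction energy of -19.3 kcal/mol in electronic energy between the minima at the two ends of the path at B3LYP-D3(BJ)/def2-SVP in the gas phase.

How high, then, does the climb go? The climb comes out as a barrier of 42.1 kcal/mol in electronic energy above the minimum at the reactant end of the path at B3LYP-D3(BJ)/def2-SVP in the gas phase. Right beside it we write a barrier of 37.1 kcal/mol in electronic energy above the minimum at the reactant end of the path at ωB97M-V/def2-TZVP//B3LYP-D3(BJ)/def2-SVP in the gas phase.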